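`C[N+:1](C)([O-:6])[CH2:9]/[CH:8]=[CH:2]/C1CC1>>C[N:1](C)[O:6][C@@H:2](C1CC1)[CH:8]=[CH2:9]`

`C[N+:1](C)([O-:6])[CH2:9]/[CH:8]=[CH:2]/c1ccco1>>C[N:1](C)[O:6][C@@H:2](c1ccco1)[CH:8]=[CH2:9]`

Taken from left to right as drawn, each of the two reactions is a [2,3]-Meisenheimer rearrangement of an allylic amine oxide.

The cyclopropyl member and the 2-furyl member share one reacting frame: the atoms N1, O6, C9, C8 and C2 carry the same labels in both. On the left-hand side of each reaction stands an amine oxide. N1 bears two methyl groups, O6 and the methylene carbon C9, with a formal plus charge on N1 and a formal minus charge on O6. C9 is bonded to C8, and C8 is double-bonded to C2. On the right-hand side of each reaction stands a neutral molecule in which N1 bears the two methyl groups and O6, and O6 is bonded to C2. The right-hand side has one new bond, C2-O6, and C9-N1 is lost. C2-C8 drops to a single bond, and C8-C9 rises to a double bond. The one group changed from one member to the other is the group on C2: a cyclopropyl group in the cyclopropyl member, a 2-furyl group in the 2-furyl member. On both sides of each reaction, that group is bonded through a ring carbon directly to C2, an atom whose bonds change. The cyclopropyl ring holds three carbon atoms; the 2-furyl ring holds four carbon atoms and one oxygen.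

Both reaction energies are defined alike: the difference between the reactant and the product, each at its lowest located minimum, with the left-hand side subtracted; lower means more negative or less positive, and a lower member is named only where the two differ by more than 1.0 kcal/mol; in the solvent model no structure is relaxed again: reactants and products stand as optimised in the gas phase; the level B3LYP-D3(BJ)/def2-SVP and electronic energy are common to the four reaction energies.

In the gas phase the reaction energy of the cyclopropyl member is -14.2 kcal/mol and that of the 2-furyl member -9.2 kcal/mol: the cyclopropyl member is lower in reaction energy by 5.0 kcal/mol.

The reaction energies in a conductor-like polarizable continuum model of toluene are -10.7 kcal/mol (the cyclopropyl member) and -5.5 kcal/mol (the 2-furyl member); the two differ by 5.2 kcal/mol, with the cyclopropyl member the lower.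

Run the 2-furyl member's reaction forwards and the cyclopropyl member's backwards, on paper: the energy of that exchange is the 2-furyl member's reaction energy less the cyclopropyl member's.

The step from the gas phase to the conductor-like model of toluene changes the reaction energy of the cyclopropyl member by +3.5 kcal/mol and that of the 2-furyl member by +3.7 kcal/mol; with its sign, the difference is +5.0 kcal/mol before and +5.2 kcal/mol after the change, 0.2 kcal/mol apart.

For 128 counted pairs from 81 reactions of the class, by size, reaction energies shift by 3.6 kcal/mol in the median and differences change by 0.4 kcal/mol; eight in ten differences change by no more than 0.7 kcal/mol; a lower member can be named in the gas phase in 81 pairs: in the conductor-like model of toluene the same member is lower in 77, the other in none, and the call is too close in 4; this pair is one of the pairs counted for the class.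

For one more pair from the class, no correction is applied: the difference in the gas phase is taken over in the conductor-like model of toluene, and eight times out of ten that misses by 0.7 kcal/mol or less; in 77 of the 81 ranked pairs the lower member stays the same; one reaction energy alone shifts by 3.6 kcal/mol in the median, at least double the 0.4 kcal/mol of a difference; the 0.7 kcal/mol reflects how the differences scatter, not how accurate the continuum model is.

This pair's own difference changes by 0.2 kcal/mol between the two settings, within the rule's 0.7 kcal/mol; and the cyclopropyl member keeps the lower reaction energy from the gas phase to the conductor-like model of toluene.

How often such an estimate holds was counted on some computed cases of the class; for further cases it may hold less often.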